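`O=[C:5]=[CH:2]Cl.CCC[CH:9]=[O:8]`

On C2, the end carbon of chloroketene, `O=[C:5]=[CH:2]Cl`, sit a chlorine atom and one hydrogen. C2 is doubly bonded to C5, the central carbon, and C5 carries a doubly bonded oxygen and no other group. In butanal, `CCC[CH:9]=[O:8]`, the carbonyl carbon C9 carries one hydrogen and a straight propyl chain, attached through its methylene end, and is doubly bonded to O8. O8 carries no group of its own. The chlorine and the propyl chain therefore stand directly on the two carbons that are to be joined, while the other pair of reacting atoms, C5 and O8, carries only the oxygen on C5.

The whole change, as drawn, is `O=[C:5]=[CH:2]Cl.CCC[CH:9]=[O:8]>>CCC[C@@H:9]1[C@@H:2](Cl)[C:5](=O)[O:8]1`. Two bonds form, and each joins one molecule to the other: C2-C9 forms between the end carbon of chloroketene and the carbonyl carbon of butanal, and C5-O8 forms between the central carbon and the carbonyl oxygen. At the same time as drawn, the two double bonds of the reacting pairs give way: C2-C5 drops to a single bond, and C9-O8 drops to a single bond. Every atom of both molecules remains in the product.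

That product, `CCC[C@@H:9]1[C@@H:2](Cl)[C:5](=O)[O:8]1`, contains a ring of four atoms. The ring runs from O8 to C5, on to C2, on to C9 and back to O8. C5 retains its doubly bonded oxygen, which lies outside the ring, and so it stands as the carbonyl carbon of a cyclic ester with O8 as the ring oxygen. The chlorine and its hydrogen remain on C2, the ring carbon next to C5. The propyl chain and its hydrogen remain on C9, the ring carbon next to O8. C2 and C9 are now neighbouring stereocentres, and the product is drawn with a defined configuration at each.

36 reactions that we have computed ourselves make up a card of this reaction's class: each, as drawn, a [2+2] cycloaddition of a ketene with a carbonyl compound to a beta-lactone, each with a path that joins its two ends; all of them pair a monosubstituted ketene with an aliphatic aldehyde, and vary in the group on the ketene's end carbon and in the group that bears the formyl group. A barrier counts from the separated molecules; all energies are electronic, at ωB97M-V/def2-TZVP//B3LYP-D3(BJ)/def2-SVP in the gas phase. The card's barriers have a median of 17.1 kcal/mol; eight of ten lie between 11.7 kcal/mol and 22.3 kcal/mol. Tried on its own members, each left out in turn, the median of the others misses the calculated barrier by 3.3 kcal/mol on the mean; 44% of these estimates lie within two kcal/mol. Left out in its turn, this reaction is given 17.0 kcal/mol. The barrier from the calculation itself is 17.2 kcal/mol. That lies inside the span of the card's middle eight tenths. The estimate missed by 0.2 kcal/mol, too low; that is smaller than the card's mean error of 3.3 kcal/mol. At the saddle point, C2-C9 measures 2.17 Å to 2.48 Å in eight of ten of the card's reactions, 2.29 Å by the card's estimate and 2.45 Å in the calculation; C5-O8 measures 1.66 Å to 1.99 Å in eight of ten of the card's reactions, 1.88 Å by the card's estimate and 1.67 Å in the calculation. By how far its bonds have changed, this is an early transition state.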